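Notes to self, reading `COC(OC)[CH:1]=[O+:4][BH3-:7]` as drawn: C1 carries one hydrogen and a saturated carbon with two methoxy groups on it. O4 is double-bonded to C1 and holds the formal plus charge. B7 sits on O4, holds the formal minus charge and has three hydrogens, H7 among them. The molecule is the borane adduct of dimethoxyacetaldehyde, with no net charge, the plus and the minus standing on neighbouring atoms. B7 and C1 are both joined to O4, which puts the two ends of the shift on either side of one oxygen. In this step H7 moves from boron to carbon within the one molecule: the B7-H7 bond breaks, the H7-C1 bond forms, and C1-O4 drops to a single bond. The product is the alkoxyborane `COC(OC)[CH2:1][O:4][BH2:7]`, in which C1 bears two hydrogens, B7 bears two hydrogens, and O4 is a neutral oxygen singly bonded to C1 and B7. This reaction's class has a card (the numbers of one class's reactions, counted together), which rests on 44 reactions of our own computing; each is, as drawn, a hydride shift from boron to carbon in the Lewis adduct of a borane and a carbonyl compound; without exception they start from the adduct of formaldehyde, an aldehyde whose formyl group stands on a saturated carbon, methyl glyoxylate, or a ketone, and borane or dimethylborane, and have their barrier counted from that adduct, not from the free reactants. Measured from the minimum at the reactant end of the path, every barrier here is an electronic energy at ωB97M-V/def2-TZVP//B3LYP-D3(BJ)/def2-SVP in the gas phase. 13.2 kcal/mol is the card's median barrier, and 11.0 kcal/mol to 14.8 kcal/mol holds eight of ten of its barriers. The card's test on itself: each member is left out in turn and given the median of the others; the mean absolute error is 1.1 kcal/mol, and 82% of the estimates lie within two kcal/mol. Estimated from the other members alone, this reaction's barrier is 13.2 kcal/mol. This reaction's calculated barrier is 14.1 kcal/mol. The range of eight in ten of the card's barriers has this one inside it. Estimate and calculation lie 0.9 kcal/mol apart, the estimate too low; on the mean the card errs by 1.1 kcal/mol, so this miss is about as large. At the saddle point, H7-C1 spans 1.95 Å to 2.12 Å over the card's middle eight tenths, is estimated at 2.06 Å and calculated at 2.06 Å; B7-H7 spans 1.24 Å to 1.26 Å over the card's middle eight tenths, is estimated at 1.24 Å and calculated at 1.24 Å.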